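How high a barrier stands between these two structures? We write the step on the board: `C(Oc1[c:6]c(C(Nc2cc(ccc2NC(c2c(ccc(c2)O)Cl)=O)Cl)=O)c(Cl)cc1)[CH:3]=[CH2:1]>>C1[C@@H:3]([CH2:1])[c:6]2c(C(Nc3cc(Cl)ccc3NC(=O)c3cc(O)ccc3Cl)=O)c(ccc2O1)Cl`. What happens here is a closure of a five-membered ring by an aryl radical on an allyl group.

Let us read the drawing slowly. In the reactant, C6 is the ring carbon with the open valence. It sits between the ring carbon carrying the ether oxygen and the ring carbon carrying the amide carbonyl. The ether oxygen carries a methylene group, and that methylene carries C3, the inner carbon of the alkene, with C1 as the terminal methylene. One bond forms, C3-C6, and it closes the new ring through the ether oxygen. C1-C3 becomes a single bond, and in the product C1 carries the open valence as a methylene group on the new ring.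

What do we ask of the transition state? How far apart are C3 and C6, and how much has C1-C3 stretched? Drawn as a double bond, the alkene shows a C1-C3 distance of 1.33 Å at the path's start. Our two bonds then show C3-C6 at 2.38 Å in the transition state and C1-C3 measuring 1.34 Å in the transition state. For the ring as drawn on the right, we have C3-C6 of length 1.53 Å at the product end and C1-C3 measuring 1.48 Å at the end of the path.

Now we turn to the energies. Here, the scale is gas-phase electronic energy, from the starting minimum. The origin of both geometries and energies is OrbMol v2, a neural network potential. How high is the climb, then? The step has a barrier of 1.7 kcal/mol. And where does the step finish? For the step as a whole we have a reaction energy that comes to -33.9 kcal/mol between the minima at either end. The path was traced from a single starting conformer. The potential approximates ωB97M-V/def2-TZVPD.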